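What moves first when this anion comes apart: the bond to the leaving oxygen, or the ring carbon on its way to nitrogen? Here is the step as drawn: `C[C:2](=O)[O:8][N-:7][C:3](=[O:1])[C:5]1(c2ccccc2F)CC1>>C[C:2](=O)[O-:8].Fc1ccccc1[C:5]1([N:7]=[C:3]=[O:1])CC1`. As drawn, from left to right, this step is a Lossen rearrangement of an O-acyl hydroxamate anion to an isocyanate and a carboxylate ion.

Let us read the left side together. N7 carries the formal negative charge and has two neighbours: O8, which bears the acetyl group, and the carbonyl carbon C3. C3 is bonded in turn to C5, a member of a three-membered ring that also bears the fluorophenyl group. On the right, C5 sits on N7, and the carboxylate stands apart. So C5-N7 forms, while C5-C3 and N7-O8 break. C3-N7 rises to a double bond in the same step. Three questions are open. Does the path pause anywhere? Does the oxygen go while the ring carbon is still bonded to C3? And where does the negative charge travel?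

We begin with the distances. In the reactant we find N7-O8 measuring 1.45 Å at the reactant end of the path and C5-C3 measuring 1.53 Å. The optimised saddle point has 2.01 Å for C5-N7 and 1.69 Å for C5-C3 and 2.16 Å for N7-O8 at the transition state. The bond orders are of Wiberg's kind, in the IAO basis and the charges are IAO charges, at B3LYP-D3(BJ)/ma-def2-SVP (with p functions on hydrogen). How far has each bond come? N7-O8 has made 72% of its change in bond order at the transition state, and C5-C3 has made 38% of its change in bond order. For the new bond, C5-N7 has made 30% of its change in bond order. As for the sequence, along the path N7-O8 changes before C5-C3, and along the path C5-N7 lags behind N7-O8. Is there a pause on the way? Along the path the bonds change in one stage. Where between the two ends does the saddle point stand? This is a central transition state, and on average the three forming and breaking bonds stand at 47% of their change in bond order at the transition state.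

Now the negative charge. The reactant has O8 with a charge of -0.28 e at the reactant end of the path and N7 with a charge of -0.40 e. The saddle point has O8 with a charge of -0.59 e at the transition state and N7 with a charge of -0.30 e.

What does all this cost? Unless something else is named, barriers are counted from the minimum at the reactant end of the path and given in electronic energy with zero-point energy, in a conductor-like polarizable continuum model of water, at B3LYP-D3(BJ)/def2-TZVP//B3LYP-D3(BJ)/ma-def2-SVP (with p functions on hydrogen); the geometries were optimised in that medium too. The calculation gives a 20.4 kcal/mol barrier in electronic energy with zero-point energy above the minimum at the reactant end of the path at B3LYP-D3(BJ)/def2-TZVP//B3LYP-D3(BJ)/ma-def2-SVP (with p functions on hydrogen) in a conductor-like polarizable continuum model of water. And where does the step end? The computed path closes with a -35.2 kcal/mol reaction energy in electronic energy with zero-point energy between the minima at the two ends of the path at B3LYP-D3(BJ)/def2-TZVP//B3LYP-D3(BJ)/ma-def2-SVP (with p functions on hydrogen) in a conductor-like polarizable continuum model of water.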